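What does this step do to the ring, and how high is its barrier?

Begin with the groups on the reacting atoms in the step as drawn, `C1C[CH2:4][O:9]CO1>>C1C[C-:4]=[O+:9]CO1.[H][H]`. Its class: steps of two public data sets, computed anew, in which bonds between the same elements form, break and change their order in the same pattern.

The reactant is a saturated ring of six atoms, four carbons and two oxygens, with one methylene carbon lying between the two oxygens. The ring carries no substituent, and each of its four carbons bears two hydrogens. C4 is one of these carbons. It bears H4a and H4b, and its two ring neighbours are the oxygen O9 and a methylene carbon. O9 bears no hydrogen, and its two neighbours are C4 and the methylene carbon that lies between the oxygens. Going round the other way from C4, two methylene carbons stand between C4 and the second ring oxygen.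

This step starts from a single molecule, and both hydrogens that react sit on the one carbon, C4. Two bonds break, C4-H4a and C4-H4b. One bond forms, H4a-H4b, so the two hydrogens leave as a hydrogen molecule, which is the second product. O9-C4 rises to a double bond. At the saddle point, C4, H4a and H4b form a ring of three atoms, and O9-C4 lies outside it. In the ring product, C4 bears no hydrogen and a formal negative charge, and O9 bears a formal positive charge. The ring stays closed, and every other ring bond stands as drawn in both structures.

Geometries from B3LYP-D3(BJ)/def2-SVP; on them electronic energies in the gas phase, barriers from the minimum at the reactant end of the path. 89.8 kcal/mol at B3LYP/def2-SVP, 89.2 kcal/mol at B3LYP-D3(BJ)/def2-SVP: this step's barrier moves by -0.6 kcal/mol between the two. Eight of ten of the 75 steps of its class computed alike show a move between -0.9 kcal/mol and -0.5 kcal/mol, with a median of -0.7 kcal/mol: this step lies inside that span. The barrier at B3LYP/def2-SVP with the class's median added came within 0.2 kcal/mol of the barrier at B3LYP-D3(BJ)/def2-SVP in eight of ten or more of these steps: allow for as much on a next step of the class. For this step too the sum came within the allowance: 89.1 kcal/mol, 0.1 kcal/mol from its barrier at B3LYP-D3(BJ)/def2-SVP; taken as it is, the barrier at B3LYP/def2-SVP misses that at B3LYP-D3(BJ)/def2-SVP by 0.6 kcal/mol; this step is one of the 75 steps counted.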